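`C/[N:8]=[N+:9](\C)[N-:5]c1ccccc1Cl.C[C:4]#[CH:1]`

The question is what the barrier of this step means and how its number depends on the starting point of the count and on the level of theory. The first reactant has a methyl group on N8, a methyl group and the formal positive charge on N9, and the formal negative charge and a chlorophenyl group on N5. The second reactant has a methyl group on C4 and a hydrogen on C1. The reaction as drawn is `C/[N:8]=[N+:9](\C)[N-:5]c1ccccc1Cl.C[C:4]#[CH:1]>>C[N:8]1[N:9](C)[N:5](c2ccccc2Cl)[CH:1]=[C:4]1C`. The bonds N8-C4 and N5-C1 form, which closes a ring of five atoms: N8, N9, N5, C1 and C4. As drawn, from left to right, this step is a 1,3-dipolar cycloaddition of an azimine to an alkyne.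

The forecaster reasoned that the chlorophenyl group would stabilize the dipole and slightly raise the barrier. It reasoned that the weak nitrogen-nitrogen pi system and the repelling lone pairs on three consecutive nitrogens would make the dipole reactive even toward a plain alkyne, but it was mistaken about the lone pairs, since the central N9 has none in the dipole as drawn. The forecaster reasoned that two strong carbon-nitrogen sigma bonds would form while a carbon-carbon pi bond and the weak nitrogen-nitrogen pi bond would be lost. It reasoned that the product would have the lone-pair repulsion of three adjacent nitrogens and that this would limit the energy released.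

Unless something else is named, an energy here is an electronic energy at ωB97M-V/def2-TZVP on geometries from B3LYP-D3(BJ)/def2-SVP in the gas phase, and a barrier is counted from the separated molecules. The calculation gives a barrier of 16.4 kcal/mol in electronic energy above the separated molecules at ωB97M-V/def2-TZVP//B3LYP-D3(BJ)/def2-SVP in the gas phase. The blind forecast of 15.0 kcal/mol for the barrier in electronic energy above the separated molecules at ωB97M-V/def2-TZVP//B3LYP-D3(BJ)/def2-SVP in the gas phase lies 1.4 kcal/mol under the calculated value and counts as a hit.

The same saddle point also carries a barrier of 21.8 kcal/mol in electronic energy above the complex of the two partners at ωB97M-V/def2-TZVP//B3LYP-D3(BJ)/def2-SVP in the gas phase. Counted from the complex of the two partners the barrier in electronic energy at B3LYP-D3(BJ)/def2-SVP in the gas phase is 7.2 kcal/mol higher than counted from the separated molecules. One caution: in a basis of this size each partner borrows the other's basis functions once the two are close, which lowers the complex and the transition state by a few kcal/mol against the separated molecules (basis-set superposition).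

Now the level of theory, with the structures kept. Keeping the structures of the saddle point and of the minima on both sides as B3LYP-D3(BJ)/def2-SVP gave them, the barrier in electronic energy above the separated molecules in the gas phase is 12.7 kcal/mol at B3LYP-D3(BJ)/def2-SVP, 21.7 kcal/mol at B3LYP/6-31G(d), 17.6 kcal/mol at M06-2X/def2-TZVP, 11.8 kcal/mol at PBE0-D3(BJ)/def2-SVP and 16.4 kcal/mol at ωB97M-V/def2-TZVP. Taken one by one, in electronic energy in the gas phase, the change from B3LYP-D3(BJ)/def2-SVP to B3LYP/6-31G(d)//B3LYP-D3(BJ)/def2-SVP raises the barrier, counted from the separated molecules, by 9.0 kcal/mol. Next, in electronic energy in the gas phase, the change from B3LYP-D3(BJ)/def2-SVP to M06-2X/def2-TZVP//B3LYP-D3(BJ)/def2-SVP raises the barrier, counted from the separated molecules, by 5.0 kcal/mol. Finally, in electronic energy in the gas phase, the change from B3LYP-D3(BJ)/def2-SVP to PBE0-D3(BJ)/def2-SVP//B3LYP-D3(BJ)/def2-SVP moves the barrier, counted from the separated molecules, by 0.9 kcal/mol, which counts as about the same.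

What remains is where the step leads. The path shows a reaction energy of -41.5 kcal/mol in electronic energy between the minima at the two ends of the path at B3LYP-D3(BJ)/def2-SVP in the gas phase. The same path shows a reaction energy of -45.2 kcal/mol in electronic energy between the minima at the two ends of the path at ωB97M-V/def2-TZVP//B3LYP-D3(BJ)/def2-SVP in the gas phase. The two sides show a reaction energy of -56.8 kcal/mol in electronic energy between the separate, relaxed molecules of the two sides at ωB97M-V/def2-TZVP//B3LYP-D3(BJ)/def2-SVP in the gas phase. The blind forecast of -42.0 kcal/mol for the reaction energy in electronic energy between the separate, relaxed molecules of the two sides at ωB97M-V/def2-TZVP//B3LYP-D3(BJ)/def2-SVP in the gas phase lies 14.8 kcal/mol over the calculated value.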